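Bonds change at a nickel centre in the step `[Ni:1](<-[P:4](C)(c1ccccc1)C)([Br:3])[CH2:2][CH2:5]c1cc(NCc2c(Cl)nc3c(C)cccc3c2)ccc1F>>[NiH:1]<-1(<-[P:4](c2ccccc2)(C)C)(<-[CH:5](=[CH2:2]1)c1c(ccc(c1)NCc1c(Cl)nc2c(C)cccc2c1)F)[Br:3]`. By the drawing, Ni1-H5 forms, and C5-H5 breaks; C5 joins Ni1 as part of the bound alkene. The step is the loss of a beta hydrogen from a nickel alkyl to the metal. The ligands of Ni1 at the start include dimethylphenylphosphine and bromide. The neural network potential OrbMol v2 produced structures and energies. The alkyl chain on Ni1 runs through the methylene carbon C2 to C5, and C5 carries a benzene ring with fluorine on the ring carbon next to the attachment point. An amino group on that ring leads through a methylene link to a quinoline. Chlorine sits on the pyridine ring of the quinoline, on the carbon next to nitrogen, and a methyl group sits on its benzene ring. The drawing leaves it out, but at the start H5 and C5 are already held by Ni1, an agostic contact. All three points were computed with paired spins, as a singlet.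

The forecaster saw the drawing, the kind of step, the method and a note on the starting form, and no number. The forecaster read the start as a neutral, square-planar nickel(II) alkyl, with the carbon-hydrogen bond already occupying the site opposite bromide and most of the cost of bringing the hydrogen to the metal already paid. What remained, in its view, was to slide H5 from C5 onto Ni1 within a tight ring of atoms, and no ligand had to leave or move far. It judged that the new hydride was to lie opposite the weak donor bromide, which kept strong donors from competing across the metal, while the alkene stayed opposite phosphorus, somewhat weakened but still held. The aryl ring on C5 was taken to stabilise developing positive charge and alkene character through conjugation, with the ortho fluorine opposing this slightly and the meta amino group doing little, and the conjugated alkene was thought to accept back-donation from nickel well. The distant quinoline was judged a spectator, though bulk at C5 favoured release of strain on flattening. The forecaster placed the barrier low and the product mildly uphill, as a strong carbon-hydrogen bond and the agostic contact were being traded for a nickel hydride and a bound alkene. It pictured a fairly late saddle point, with the step endothermic and the hydrogen transfer advanced, and Ni1-H5 already near its final hydride length.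

Energies along the path come next. OrbMol v2 was fitted to ωB97M-V/def2-TZVPD; a small network taught at that level on similar steps corrected the electronic energies. At the start C2 stands across Ni1 from P4, at the end the former H5 from Br3; rearranged forms were not computed. Barriers count from the first minimum, in gas-phase electronic energy. The path from start to end crosses a saddle point 2.4 kcal/mol above the start. The barrier is that of one initial conformer. For the barrier the guess came to 7.0 kcal/mol, 4.6 kcal/mol too high. Counted from the start, the final form is 1.4 kcal/mol higher. The forecast of 4.0 kcal/mol for end minus start proved 2.6 kcal/mol too high. The bonds around the reacting atoms then trace the hydrogen transfer. At the outset Ni1-H5 is 1.61 Å, at the top 1.44 Å, at the finish 1.44 Å. The guess of 1.48 Å for Ni1-H5 in the transition state was 0.04 Å too long. At the outset C5-H5 measures 1.23 Å, and Ni1-C5 is 2.11 Å at the outset. The carbon chain and the remaining ligands on Ni1 move with it. Ni1-C2 runs from 1.88 Å at the outset to 2.01 Å at the top. C2-C5 passes from 1.47 Å at the outset to 1.39 Å at the top and to 1.36 Å at the finish. At the top Ni1-P4 comes to 2.18 Å; it is 2.25 Å at the outset and 2.14 Å at the finish. At the top Ni1-Br3 stands at 2.35 Å; it is 2.30 Å at the outset and 2.37 Å at the finish. The saddle-point length of C5-H5 is left out, as the method fixes it less well. In one direction, forward or back, the barrier lies near the method's error. Zero-point energy is missing from the electronic energies, while a hydrogen moves in this step. Counting zero-point energy, less than one kcal/mol is left of the reverse barrier. The earlier and later steps of the cycle were not calculated.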